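`CC(=O)O[CH:4]=[CH2:6].Fc1cc(F)cc([C:2](=[O:1])[O:5][OH:10])c1`

Two alkenes meet the same peroxyacid, `O=C(OO)c1cc(F)cc(F)c1`, and each has a terminal double bond between C4 and C6. C6 is a methylene end in both, and the group that varies sits directly on C4, an atom that gains a bond in the reaction. In the acetoxy member C4 carries an ester oxygen, as drawn in `CC(=O)O[CH:4]=[CH2:6].Fc1cc(F)cc([C:2](=[O:1])[O:5][OH:10])c1>>CC(=O)O[C@H:4]1[CH2:6][O:10]1.Fc1cc(F)cc([C:2]([OH:1])=[O:5])c1`. In the pentafluoroethyl member, `[CH2:6]=[CH:4]C(F)(F)C(F)(F)F`, C4 carries a carbon with two fluorines, itself joined to a trifluoromethyl end. In the peroxyacid, O10 is the outer oxygen of the peroxide, bonded to H10 and O5, and O1 is the carbonyl oxygen on C2. As drawn, O10 forms bonds to both C4 and C6, while O10-O5 and O10-H10 break and H10-O1 forms.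

The forecaster pictured the transferring oxygen as electrophilic. It expected the barrier to fall as the alkene grew richer in electrons. The ester oxygen should donate lone-pair density into the double bond, and the acyl group should drain some of that donation. The forecaster reasoned that the pentafluoroethyl group would withdraw density strongly through the sigma framework. The acetoxy member should therefore have the lower barrier, and the forecaster guessed a figure for the gap.

The setting, unless another is named: electronic energy, ωB97M-V/def2-TZVP//B3LYP-D3(BJ)/def2-SVP, the gas phase; a barrier is measured from the separated molecules. The blind forecast that the acetoxy member would have the lower barrier holds: the barrier in electronic energy above the separated molecules at ωB97M-V/def2-TZVP//B3LYP-D3(BJ)/def2-SVP in the gas phase for the pentafluoroethyl member, 28.1 kcal/mol, is higher than that for the acetoxy member, 21.6 kcal/mol. As for the size of the gap, the blind forecast of 6.0 kcal/mol for the gap by which the acetoxy member would lie below the other, both barriers taken in electronic energy above the separated molecules at ωB97M-V/def2-TZVP//B3LYP-D3(BJ)/def2-SVP in the gas phase, came out 0.5 kcal/mol too small, which counts as a hit. In the calculation, the barrier in electronic energy above the separated molecules at ωB97M-V/def2-TZVP//B3LYP-D3(BJ)/def2-SVP in the gas phase of the acetoxy member lies 6.5 kcal/mol below that of the pentafluoroethyl member.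

The substituent sits on C4. The bond to ask about now is C4-O10. C4-O10 at the transition state of the pentafluoroethyl member, 1.97 Å, is shorter than that bond at the transition state of the acetoxy member, 2.18 Å. Its partner at the other alkene carbon is C6-O10, and the two can be set side by side within each member. C6-O10 at the transition state of the acetoxy member, 2.04 Å, is shorter than C4-O10, 2.18 Å, and C6-O10 at the transition state of the pentafluoroethyl member, 2.04 Å, is longer than C4-O10, 1.97 Å. The two members are about the same in the C6-O10 distance and the O10-O5 distance, all at the transition state.

H10 moves from O10 to O1 in the same step. H10-O1 at the transition state of the pentafluoroethyl member, 1.52 Å, is shorter than that bond at the transition state of the acetoxy member, 1.68 Å, and O10-H10 at the transition state of the acetoxy member, 1.00 Å, is shorter than that bond at the transition state of the pentafluoroethyl member, 1.04 Å.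

Distances give one view of these saddle points, and bond orders give another. Bond orders are Wiberg bond orders in the IAO basis, at B3LYP-D3(BJ)/def2-SVP. On that scale, the mean share of their change in bond order that the several forming and breaking bonds have made at the transition state of the pentafluoroethyl member, 33%, is larger than that at the transition state of the acetoxy member, 25%. The transition state is early in both members. The synchronicity at the transition state of the acetoxy member, 0.64, is smaller than that at the transition state of the pentafluoroethyl member, 0.80. Bond by bond, O10-O5 is further along than C4-O10 at the transition state of the acetoxy member, and at the transition state of the acetoxy member, H10-O1 is less advanced than C6-O10. In the other member, C4-O10 and C6-O10 are about equally far along at the transition state of the pentafluoroethyl member, and at the transition state of the pentafluoroethyl member, O10-O5 is further along than H10-O1.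

Each step ends at `CC(=O)O[C@H]1CO1` or `FC(F)(F)C(F)(F)[C@@H]1CO1`, beside the acid `O=C(O)c1cc(F)cc(F)c1`. The reaction energy in electronic energy between the separate, relaxed molecules of the two sides at ωB97M-V/def2-TZVP//B3LYP-D3(BJ)/def2-SVP in the gas phase for the acetoxy member, -51.6 kcal/mol, is lower than that for the pentafluoroethyl member, -48.8 kcal/mol.

How does the H10-O1 distance at the transition state go with the barrier in this pair?

In this pair the lower barrier in electronic energy above the separated molecules at ωB97M-V/def2-TZVP//B3LYP-D3(BJ)/def2-SVP in the gas phase goes with the longer H10-O1 distance at the transition state.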